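The forecaster could see the structures of this step and the bonds that change, but it could see no number from the calculation. A drawing holds two end points and nothing of the way between them, and a careful reader should keep that limit in mind. Here is the step as drawn: `CCO[C:8](=[O:4])[N:5](C)[Si:6](C)(C)C>>CCO/[C:8]([O:4][Si:6](C)(C)C)=[N:5]\C`.

As drawn, from left to right, this step is a 1,3-shift of a silyl group from nitrogen to oxygen.

What can be read off the drawing without any help? On the left, N5 carries a methyl group, the trimethylsilyl group through Si6, and C8. C8 bears the ethoxy group and a double bond to O4. On the right, the same trimethylsilyl group sits on O4, and the methyl group is still on N5. Si6-O4 forms and Si6-N5 breaks. N5-C8 rises to a double bond, and C8-O4 drops to a single bond. No second molecule takes part. That much is certain, and it settles neither how high the pass is nor how the saddle point looks.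

The forecaster reasoned that the silyl group must travel within the molecule through a cyclic arrangement. It pictured silicon bound to N5 and O4 at once. The forecaster argued that both bonds should be stretched beyond their normal lengths at that point. The forecaster expected the product with silicon on O4 to be somewhat less stable than the reactant. It concluded that the transition state should be late, with Si6-O4 shorter than Si6-N5. The forecaster reasoned that the small ring angle and the lost conjugation at C8 would cost energy. The forecaster judged the step to be mildly endothermic and reasoned from that to a figure for the barrier.

Each of these claims needs its own test. What has to be known about the geometry? The two lengths at the saddle point, each set beside its value at the end of the path where that bond is whole.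

The bond that must break has Si6-N5 at 1.81 Å at the reactant end of the path and Si6-N5 at 2.05 Å at the transition state. The forecast of 2.10 Å for Si6-N5 is 0.05 Å longer than the calculated value and counts as a hit.

The bond that must form comes next, with Si6-O4 at 1.73 Å at the product end of the path and Si6-O4 at 1.99 Å at the transition state. The forecast of 1.95 Å for Si6-O4 is 0.04 Å shorter than the calculated value and counts as a hit.

Distances alone are a thin basis for judging the look of a saddle point, and two further measures are worth asking for. The bond orders are of Wiberg's kind, in the IAO basis and the charges are IAO charges, at B3LYP-D3(BJ)/def2-SVP.

Does charge move on the atoms around the travelling silicon? The calculation has a charge of 1.20 e on Si6 at the reactant end of the path and a charge of 1.23 e on Si6 at the transition state. Beside these stand a charge of -0.45 e on N5 at the reactant end of the path and a charge of -0.39 e on N5 at the transition state. Then come a charge of -0.54 e on O4 at the reactant end of the path and a charge of -0.57 e on O4 at the transition state.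

What do the bonds themselves carry at the saddle point? The optimised structure has an Si6-O4 bond order of 0.40 and an Si6-N5 bond order of 0.44. At C8 stand an N5-C8 bond order of 1.46 and a C8-O4 bond order of 1.26.

How far has each changing bond come? Si6-O4 has covered 57% of the way to its product bond order, and Si6-N5 has covered 45% of the way to its product bond order. The two forming and breaking bonds have made 51% of their change in bond order on average, with a synchronicity of 0.87 at the transition state. On the position of the saddle point, the blind forecast that the transition state would be late does not hold: this is a central transition state.

Is there an intermediate to look for on the way? The path has a single stage.

That leaves the energy, and a number there means little until its terms are fixed. The level is ωB97M-V/def2-TZVP//B3LYP-D3(BJ)/def2-SVP in the gas phase and the energies are given in electronic energy, unless something else is named; a barrier is counted from the reactant at its lowest located minimum.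

What does the whole step cost from one side to the other? The calculation arrives at a reaction energy of 9.8 kcal/mol in electronic energy between the separate, relaxed molecules of the two sides at ωB97M-V/def2-TZVP//B3LYP-D3(BJ)/def2-SVP in the gas phase.

And how high is the pass itself? The computed answer is a 21.3 kcal/mol barrier in electronic energy above the reactant at its lowest located minimum at ωB97M-V/def2-TZVP//B3LYP-D3(BJ)/def2-SVP in the gas phase. The blind forecast of 26.0 kcal/mol for the barrier in electronic energy above the reactant at its lowest located minimum at ωB97M-V/def2-TZVP//B3LYP-D3(BJ)/def2-SVP in the gas phase lies 4.7 kcal/mol over the calculated value.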